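As drawn, the reactant `[O:5]=[CH:1][O:3][CH2:2][CH:9]1CCCC1` carries a formate group on a methylene carbon, C2, which hangs from C9 of a five-membered carbocycle. C9 is a tertiary carbon and bears the hydrogen H9. The formyl carbon C1 lies between the ester oxygen O3 and the carbonyl oxygen O5 and has only a hydrogen as its further substituent. The products are `[O:3]=[CH:1][OH:5]` and `[CH2:2]=[C:9]1CCCC1`. To reach them, H9-O5 forms, while H9-C9 breaks and C2-O3 breaks. C9-C2 rises to a double bond, O3-C1 rises to a double bond, and C1-O5 drops to a single bond. At the transition state the reacting atoms form a ring of six atoms.

From the structures alone, the forecaster expected an elimination that would pass through no ions and no radicals and would ask for a high barrier. The forecaster reasoned that a formate oxygen should be a poorer base than that of an acetate. It reasoned further that the tertiary carbon should support the developing double bond and a partial positive charge, which should bring the barrier down somewhat, but it was mistaken about that charge, which in such an elimination builds on the carbon that loses the oxygen, here the primary C2. The forecaster thought that an exocyclic methylene on the small ring would cost something, but that this would leave the estimate almost untouched. For the reaction energy, the forecaster argued that two sigma bonds would be traded for a pi bond and a bond from oxygen to hydrogen, so that the electronic energy should go up.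

Quoting any energy for this step calls for a convention: energies are given in electronic energy at ωB97M-V/def2-TZVP//B3LYP-D3(BJ)/def2-SVP in the gas phase, unless something else is named, and a barrier is counted from the reactant at its lowest located minimum. For the saddle point the calculation finds a barrier in electronic energy above the reactant at its lowest located minimum at ωB97M-V/def2-TZVP//B3LYP-D3(BJ)/def2-SVP in the gas phase that comes to 53.4 kcal/mol. On the height of the step, the blind forecast of 47.0 kcal/mol for the barrier in electronic energy above the reactant at its lowest located minimum at ωB97M-V/def2-TZVP//B3LYP-D3(BJ)/def2-SVP in the gas phase came out 6.4 kcal/mol too low. The two sides of the equation are separated by a reaction energy of 15.4 kcal/mol in electronic energy between the separate, relaxed molecules of the two sides at ωB97M-V/def2-TZVP//B3LYP-D3(BJ)/def2-SVP in the gas phase. The blind forecast of 13.0 kcal/mol for the reaction energy in electronic energy between the separate, relaxed molecules of the two sides at ωB97M-V/def2-TZVP//B3LYP-D3(BJ)/def2-SVP in the gas phase came out 2.4 kcal/mol too low.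

The starting point of the count can be moved. Taken along the path itself, the same saddle point has a barrier in electronic energy above the minimum at the reactant end of the path at ωB97M-V/def2-TZVP//B3LYP-D3(BJ)/def2-SVP in the gas phase that comes to 53.3 kcal/mol.

The level of theory is the next variable, and with the saddle point and the minima on both sides kept as optimised at B3LYP-D3(BJ)/def2-SVP, the barrier in electronic energy above the reactant at its lowest located minimum in the gas phase comes to 48.7 kcal/mol at B3LYP-D3(BJ)/def2-SVP, 50.8 kcal/mol at B3LYP-D3(BJ)/6-31G(d), 53.7 kcal/mol at ωB97X-D/def2-SVP, 53.2 kcal/mol at ωB97X-D/def2-TZVP and 53.4 kcal/mol at ωB97M-V/def2-TZVP. Set against the level of the geometry, going from B3LYP-D3(BJ)/def2-SVP to B3LYP-D3(BJ)/6-31G(d)//B3LYP-D3(BJ)/def2-SVP, in electronic energy in the gas phase, raises the barrier, counted from the reactant at its lowest located minimum, by 2.1 kcal/mol. With another functional, going from B3LYP-D3(BJ)/def2-SVP to ωB97X-D/def2-SVP//B3LYP-D3(BJ)/def2-SVP, in electronic energy in the gas phase, raises the barrier, counted from the reactant at its lowest located minimum, by 5.1 kcal/mol. With that functional and the other basis set, going from B3LYP-D3(BJ)/def2-SVP to ωB97X-D/def2-TZVP//B3LYP-D3(BJ)/def2-SVP, in electronic energy in the gas phase, raises the barrier, counted from the reactant at its lowest located minimum, by 4.5 kcal/mol.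

The medium comes last. For acetonitrile, going from the gas phase to a conductor-like polarizable continuum model of acetonitrile at B3LYP-D3(BJ)/def2-SVP, in electronic energy, moves the barrier, counted from the reactant at its lowest located minimum, by 0.5 kcal/mol, which counts as about the same, and going from the gas phase to the SMD (solvation model based on density) continuum model of acetonitrile at B3LYP-D3(BJ)/def2-SVP, in electronic energy, moves the barrier, counted from the reactant at its lowest located minimum, by 0.0 kcal/mol, which counts as about the same. For toluene, going from the gas phase to a conductor-like polarizable continuum model of toluene at B3LYP-D3(BJ)/def2-SVP, in electronic energy, moves the barrier, counted from the reactant at its lowest located minimum, by 0.3 kcal/mol, which counts as about the same, and going from the gas phase to the SMD (solvation model based on density) continuum model of toluene at B3LYP-D3(BJ)/def2-SVP, in electronic energy, moves the barrier, counted from the reactant at its lowest located minimum, by 0.1 kcal/mol, which counts as about the same.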